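`[H]/[N:7]=[CH:9]/[CH:2](C)[C:4](N)=O.C[OH:1]>>C[O:1][CH:2](C)[CH:9]([NH2:7])[C:4](N)=O` Which atom of the imine group, the nitrogen or the carbon, is most negative at the transition state of the three places? An imine whose carbon is joined to a methyl-bearing carbon with a primary amide group meets methanol. As drawn, C9-C4, C2-O1 and N7-H1 form, while C2-C4 and O1-H1 break; the reacting atoms form a ring of six atoms at the transition state. As for the starting geometry, where the path begins, the two partners lie side by side in one complex.

In e, and in the order reactant end of the path, transition state, product end, the named atoms bear these IAO charges, at B3LYP-D3(BJ)/def2-SVP: C4 0.43, 0.40, 0.42; C2 -0.16, 0.07, 0.10; O1 -0.55, -0.50, -0.39; H1 0.32, 0.31, 0.25; N7 -0.41, -0.68, -0.56; C9 0.09, -0.02, -0.06. N7 is the imine nitrogen, bonded to C9 and to one hydrogen in the drawing, and of the three places it is at the transition state that N7 is most negative: by 0.27 e against the reactant end of the path, by 0.12 e against the product end. C2 is the carbon that bears the methyl group and sits between the imine carbon and the amide carbonyl; among the named atoms C2 has become more positive by 0.23 e on the way to the transition state, more than any other. Between methanol and the imine amide, neither partner's net charge reaches 0.05 e at the transition state.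

The Wiberg bond orders (IAO basis, at B3LYP-D3(BJ)/def2-SVP) of the bonds that change, again at the reactant end of the path, the transition state and the product end: C9-C4 0.01, 0.54, 0.92; C2-O1 0.00, 0.23, 0.94; N7-H1 0.14, 0.25, 0.90; C2-C4 0.90, 0.18, 0.01; O1-H1 0.74, 0.63, 0.02; C9-N7 1.94, 1.26, 1.02. A synchronicity of 1 would mean that the bonds that form or break (C9-C4, C2-O1, N7-H1, C2-C4 and O1-H1) have all gone through the same share of their change in bond order at the transition state; it is 0.60, and the bonds that only change their order are not counted in it. The Wiberg orders of an atom's own changing bonds, summed at the reactant end of the path, then at the transition state, then at the product end: N7 (N7-H1 and C9-N7): 2.08, 1.51, 1.92, with its lowest value at the transition state; C2 (C2-O1 and C2-C4): 0.90, 0.41, 0.95, with its lowest value at the transition state. Lowest at the transition state, by 0.10 or more against both ends, in 95, neither lowest nor highest by that much in 5, highest in 0: that is how the sum of the orders of an atom's changing bonds stands in every 100 named atoms, in the steps computed for this set as this one was, that have two or more such bonds and are more negative at the transition state than at either end of the path; N7 is among the 95 with the lowest sum at the transition state. For the migration of the amide group from C2 to C9 with addition of methanol, the calculation gives a barrier in electronic energy above the separated molecules at ωB97M-V/def2-TZVP//B3LYP-D3(BJ)/def2-SVP in the gas phase that comes to 62.6 kcal/mol.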